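I begin with the drawing: `C(n1c(C)cc(-c2nc(sc2)NC(=O)[C@@H](N)[N:9](CCC[CH2:8][Br:6])CC(O)=O)c1C)C>>c1c(C)n(c(C)c1-c1csc(n1)NC([C@H]([N+:9]1(CCC[CH2:8]1)CC(O)=O)N)=O)CC.[Br-:6]`. N9 carries three groups. One is a methylene bearing a carboxylic acid. One is a carbon bearing an amino group and the amide carbonyl. The third is a straight chain of four carbons. Its terminal carbon is C8, which bears Br6. Two bonds change: N9-C8 forms and C8-Br6 breaks. The new ring in the product is five-membered. The product side shows a cationic nitrogen and a bromide anion.

The step is a ring closure in which an amine drives out bromide from its own chain.

The blind forecaster reasoned that the main cost would be charge separation, with a neutral molecule giving two ions. The forecaster thought N9 a poor nucleophile for an amine. The forecaster expected the five-membered closure to be favourable. It expected nearby hydrogens on the acid, amide and amino groups to hold the departing bromide and lower the barrier noticeably. It expected a barrier below that of an unassisted charge separation. The forecaster pictured a late, strongly polar transition state. It expected the carbon-bromine bond to be strongly stretched and the forming nitrogen-carbon bond to be fairly short.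

I commit to the geometry now. I begin with the bond to bromine: the computation gives C8-Br6 at 1.96 Å at the path's reactant end. I turn to the saddle point. There the optimised structure has N9-C8 measuring 1.95 Å and C8-Br6 at 2.59 Å in the transition structure. Concerning the forming bond, the guess of 2.00 Å for N9-C8 was 0.05 Å too long. The guess of 2.55 Å for C8-Br6 turned out 0.04 Å too short.

I want the bonding itself as well. GFN2-xTB provided the Wiberg bond orders. I find N9-C8 with a bond order of 0.37 at the saddle point, beside C8-Br6 with a bond order of 0.50. The new bond in the other picture comes to N9-C8 at 1.54 Å at the path's product end.

Now the height. The zero is the path's first minimum, with gas-phase free energy (1 atm, 298 K, low modes treated after Grimme), save where noted. The neural network potential OrbMol v2 yielded energies and structures. For this closure I arrive at a 38.8 kcal/mol barrier. The blind forecast of 28.0 kcal/mol for the barrier was 10.8 kcal/mol too low. The path was traced from one starting conformer.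

Where does the step finish? I get a reaction energy that comes to 16.2 kcal/mol from one end of the path to the other, where the products lie together as an ion pair. The potential imitates ωB97M-V in def2-TZVPD. The uphill reaction energy belongs to the gas phase. A polar solvent stabilises the ammonium and bromide ions, and there such a ring closure runs downhill.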